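Start with what is drawn. The reactant `N[C:6](/[N:7]=[CH:2]/[NH2:8])=[C:4](N)N` is a short chain. C2 carries the hydrogen H2 and the amino nitrogen N8, and it is double-bonded to N7. N7 is joined to C6, which bears an amino group of its own and is double-bonded to C4. C4 holds two amino groups. In the product `N/[C:6](=[N:7]/[C-:2]=[NH2+:8])[CH:4](N)N` the hydrogen sits on C4, which is now saturated, while C2 is drawn with a negative charge next to a positively charged N8.

The bookkeeping is short. C2-H2 breaks and C4-H2 forms. C6-C4 drops to a single bond and C6-N7 rises to a double bond. N8-C2 rises to a double bond and C2-N7 drops to a single bond. The hydrogen travels from one end of the chain to the other, and H2, C2, N7, C6 and C4 make up a ring of five atoms at the transition state.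

What would one expect from the structures alone? The forecaster reasoned that a ring of this size should pose no great geometric problem. It thought that the difficulty would be electronic, since the lone pair left on C2 would have only the neighbouring amino nitrogen to lean on. The forecaster judged the charge-separated product to be costly with no solvent around, and it expected a barrier clearly above that cost. From the same argument it expected a transition state that would come late, with the hydrogen closer to C4 than to C2. The forecaster also reasoned that the lone pair on C2 should start to develop before C4 could accept the hydrogen, so that C2-H2 would change before C4-H2. It pictured no intermediate and no second event, so the path should run in a single stage.

Now the path itself, and two conventions are needed for it. For the energies, energies are given in electronic energy at B3LYP-D3(BJ)/def2-SVP in the gas phase, unless something else is named, and a barrier is counted from the minimum at the reactant end of the path. For the bonds, bond orders are Wiberg bond orders in the IAO basis.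

How high is the top of the climb? The calculation gives a barrier in electronic energy above the minimum at the reactant end of the path at B3LYP-D3(BJ)/def2-SVP in the gas phase that comes to 39.7 kcal/mol. Beside it stands a barrier in electronic energy above the minimum at the reactant end of the path at ωB97M-V/def2-TZVP//B3LYP-D3(BJ)/def2-SVP in the gas phase that comes to 39.2 kcal/mol. On the height: the blind forecast of 58.0 kcal/mol for the barrier in electronic energy above the minimum at the reactant end of the path at B3LYP-D3(BJ)/def2-SVP in the gas phase was 18.3 kcal/mol too high.

Where on the path does that top sit? By the calculation, the transition state comes at 34% of the stretch of the path in which the bonds change. On its position: the blind forecast that the transition state would be late does not hold: judged by how far the bond changes have come, the transition state is central.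

The next thing to look at is the hydrogen once the top has been passed, and the two carbons it lies between. The calculation shows that at 49% of the stretch of the path in which the bonds change the electronic energy at B3LYP-D3(BJ)/def2-SVP in the gas phase is 33.8 kcal/mol above the minimum at the reactant end of the path, with C4-H2 at 1.16 Å (bond order 0.73), C2-H2 at 1.77 Å (0.17).

How do the two bonds to H2 share the work? On the sequence: the blind forecast that C2-H2 would change before C4-H2 along the path does not hold: along the path C2-H2 and C4-H2 change together.

Is there any second event on the way to the product? On the shape of the path: the forecast that the path would run in one stage holds: the path has a single stage.

What remains is the product end of the stretch, where the thing to check is where H2 has settled and what energy the chain is left with. There, at 96% of the stretch of the path in which the bonds change the electronic energy at B3LYP-D3(BJ)/def2-SVP in the gas phase is 26.6 kcal/mol above the minimum at the reactant end of the path, with C4-H2 at 1.12 Å (bond order 0.85), C2-H2 at 2.14 Å (0.06).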